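`N#CC[N:9]=[N+:5]=[N-:2].C[C:1]([N+](=O)[O-])=[CH2:6]>>C[C@@:1]1([N+](=O)[O-])[N:9](CC#N)[N:5]=[N:2][CH2:6]1`

`N#CC[N:9]=[N+:5]=[N-:2].C[C:1](C)=[CH2:6]>>C[C:1]1(C)[N:9](CC#N)[N:5]=[N:2][CH2:6]1`

Each of the two reactions drawn here, read from left to right, is a 1,3-dipolar cycloaddition of an azide to an alkene.

In both reactions the azide is the same molecule, cyanomethyl azide: a chain of three nitrogens in which N9 carries the cyanomethyl group, N5 is the central atom with a formal positive charge, and N2 is the terminal atom with a formal negative charge. The alkene partners share a common frame, a methylene end, C6, doubly bonded to C1, with a methyl group on C1. Two bonds form in each reaction, N9-C1 and N2-C6, joining the ends of the azide to the two alkene carbons. The N9-N5 bond drops to a single bond, and so does C1-C6. The drawing shows no atom leaving either molecule. The one group that is changed is the second substituent on C1: the nitro member has a nitro group there, attached through its nitrogen, and the methyl member has a second methyl group. This group sits directly on a reacting atom, at the carbon end of the new N9-C1 bond. Each product is a ring of five atoms, C1, N9, N5, N2 and C6, with the cyanomethyl group on N9 and both substituents on C1. In the nitro member's product C1 is a stereocentre, drawn as one enantiomer; in the methyl member's product it bears two identical methyl groups.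

Electronic energy and the gas phase apply to every barrier here; the energies at both levels rest on the geometries optimised at B3LYP-D3(BJ)/def2-SVP; a barrier means, for both members, the height above the separated molecules; gaps of 1.0 kcal/mol or less are left uncalled.

At B3LYP-D3(BJ)/def2-SVP the calculation gives 10.9 kcal/mol for the nitro member and 12.2 kcal/mol for the methyl member; between the two lies a gap of 1.3 kcal/mol, the nitro member being the lower.

The nitro member comes to a barrier of 17.4 kcal/mol at ωB97M-V/def2-TZVP, the methyl member to one of 18.9 kcal/mol; the nitro member's is the lower by 1.5 kcal/mol.

The barriers move by +6.5 kcal/mol for the nitro member and by +6.7 kcal/mol for the methyl member between B3LYP-D3(BJ)/def2-SVP and ωB97M-V/def2-TZVP: the gap (the methyl member's barrier less the nitro member's) goes from +1.3 kcal/mol to +1.5 kcal/mol and so moves by 0.2 kcal/mol.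

Taking the counted pairs of the class together, 490 pairs of 505 reactions, by size, the median move is 6.2 kcal/mol for a barrier and 0.4 kcal/mol for a gap, and eight gaps of ten move by 0.8 kcal/mol or less; among the 278 pairs with a called gap at B3LYP-D3(BJ)/def2-SVP the order is the same at ωB97M-V/def2-TZVP for 240, the other way round for none and too close to call for 38; the count takes in this pair too.

With a further pair of the class in view, the gap at B3LYP-D3(BJ)/def2-SVP stands for the gap at ωB97M-V/def2-TZVP, give or take 0.8 kcal/mol in eight cases of ten; against a gap's 0.4 kcal/mol, a barrier's own median move is 6.2 kcal/mol: twice as much or more; how true either level is lies outside these numbers.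

The gap of this pair moves by 0.2 kcal/mol, which lies within the 0.8 kcal/mol that covers eight cases of ten; the order of the two holds, with the nitro member the lower at B3LYP-D3(BJ)/def2-SVP as at ωB97M-V/def2-TZVP.

How often such an estimate holds was counted on some computed cases of the class; for further cases it may hold less often.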